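Student: How high is the barrier of this step, and how far does that number differ from one level of theory to the next?

Tutor: Let us begin with the drawing: `C=C[N:6]=[N+:1]=[N-:3].CC(=O)N(C)C[C:5]#[CH:8]>>C=C[n:6]1[n:1][n:3][c:5](CN(C)C(C)=O)[cH:8]1`. On the left, N6 carries a vinyl group and is bonded to N1, the central nitrogen, which bears a positive formal charge. N3 is the terminal nitrogen and bears a negative formal charge. In the other molecule, C8 is the alkyne carbon that carries hydrogen. Its neighbour C5 carries a methylene group, which links it to an amide nitrogen that also has a methyl group and an acetyl group. Two bonds form, N6-C8 and N3-C5. The product holds a five-membered ring, with the vinyl group on N6 and the methylene group on C5. The step drawn here, read from left to right, is a 1,3-dipolar cycloaddition of an azide to an alkyne.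

The saddle point and the minima on both sides were optimised at B3LYP-D3(BJ)/def2-SVP, and each other level here is a single point on those geometries. Two questions are open. How high does the saddle point stand, and how much energy separates the two sides? Energies are given in electronic energy at B3LYP-D3(BJ)/def2-SVP in the gas phase and a barrier is counted from the separated molecules, unless something else is named. For the step as drawn, the calculation gives a barrier that comes to 12.7 kcal/mol above the separated molecules, in electronic energy at B3LYP-D3(BJ)/def2-SVP in the gas phase. Between the two sides it places a -76.4 kcal/mol reaction energy between the separate, relaxed molecules of the two sides, in electronic energy at B3LYP-D3(BJ)/def2-SVP in the gas phase.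

What does the dispersion term contribute? Keep the basis set and leave that term off. This single point yields a barrier that comes to 17.7 kcal/mol above the separated molecules, in electronic energy at B3LYP/def2-SVP//B3LYP-D3(BJ)/def2-SVP in the gas phase. The two sides now stand at a -70.8 kcal/mol reaction energy between the separate, relaxed molecules of the two sides, in electronic energy at B3LYP/def2-SVP//B3LYP-D3(BJ)/def2-SVP in the gas phase. Put in one clause, at B3LYP-D3(BJ)/def2-SVP, in electronic energy, the D3(BJ) dispersion term lowers the barrier, counted from the separated molecules, by 5.0 kcal/mol.

Now restore the dispersion term and change the basis set. What then? The calculation returns a barrier that comes to 16.3 kcal/mol above the separated molecules, in electronic energy at B3LYP-D3(BJ)/def2-TZVP//B3LYP-D3(BJ)/def2-SVP in the gas phase. Beside it stands a -68.9 kcal/mol reaction energy between the separate, relaxed molecules of the two sides, in electronic energy at B3LYP-D3(BJ)/def2-TZVP//B3LYP-D3(BJ)/def2-SVP in the gas phase. Set against the starting level, with B3LYP-D3(BJ)/def2-SVP as the reference, B3LYP-D3(BJ)/def2-TZVP//B3LYP-D3(BJ)/def2-SVP gives a barrier, counted from the separated molecules, that is 3.6 kcal/mol higher, in electronic energy in the gas phase.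

Two levels remain, each with that basis set and its own functional. Take PBE0-D3(BJ)/def2-TZVP next. Its single point delivers a barrier that comes to 15.6 kcal/mol above the separated molecules, in electronic energy at PBE0-D3(BJ)/def2-TZVP//B3LYP-D3(BJ)/def2-SVP in the gas phase. For the two sides it yields a -79.5 kcal/mol reaction energy between the separate, relaxed molecules of the two sides, in electronic energy at PBE0-D3(BJ)/def2-TZVP//B3LYP-D3(BJ)/def2-SVP in the gas phase. As a shift, with B3LYP-D3(BJ)/def2-SVP as the reference, PBE0-D3(BJ)/def2-TZVP//B3LYP-D3(BJ)/def2-SVP gives a barrier, counted from the separated molecules, that is 2.9 kcal/mol higher, in electronic energy in the gas phase.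

The last single point brings a barrier that comes to 20.7 kcal/mol above the separated molecules, in electronic energy at ωB97X-D/def2-TZVP//B3LYP-D3(BJ)/def2-SVP in the gas phase. Its energy between the two sides is a -75.3 kcal/mol reaction energy between the separate, relaxed molecules of the two sides, in electronic energy at ωB97X-D/def2-TZVP//B3LYP-D3(BJ)/def2-SVP in the gas phase. Against the same reference, with B3LYP-D3(BJ)/def2-SVP as the reference, ωB97X-D/def2-TZVP//B3LYP-D3(BJ)/def2-SVP gives a barrier, counted from the separated molecules, that is 8.0 kcal/mol higher, in electronic energy in the gas phase.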